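What happens to the bonds in this reaction: `FC(F)(F)[C:9]1=[C:7](c2cccnc2)[C@@H:4]2CC[C@H:3]1[C:8]2=[O:5]>>[O+:5]#[C-:8].FC(F)(F)[C:9]1=[CH:3]CC[CH:4]=[C:7]1c1cccnc1`?

No new pair of atoms is bonded here, and two bonds have to break, C4-C8 and C3-C8. The step drawn here, read from left to right, is a cheletropic loss of carbon monoxide from a cyclic ketone to a diene.

The reactant is a bridged bicyclic ketone. Its six-membered ring runs through C3, C9, C7, C4 and two methylene carbons, and C8 spans C3 and C4 as a one-carbon bridge, with O5 on it as the carbonyl oxygen. C3 and C4 each carry one hydrogen, and both are stereocentres in the reactant. C9 and C7 share the double bond of that ring. C9 bears the trifluoromethyl group, and C7 bears a pyridine ring, attached through the position next but one to its nitrogen.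

C8 leaves with O5 as carbon monoxide, which is drawn with a triple bond between these two atoms, a formal positive charge on O5 and a formal negative charge on C8. In the other product, C4-C7 rises to a double bond, C9-C3 rises to a double bond, and C7-C9 drops to a single bond. The two new double bonds of this six-membered ring are conjugated through C7-C9, and the trifluoromethyl group and the pyridine ring stand on the two inner carbons of the diene.

A solvent model enters by single points alone, on the geometries optimised in the gas phase; the zero of every barrier is the reactant at its lowest located minimum; all barriers rest on electronic energies from B3LYP-D3(BJ)/def2-SVP. This step has a barrier of 36.6 kcal/mol in a conductor-like polarizable continuum model of acetonitrile and one of 37.8 kcal/mol in the SMD (solvation model based on density) continuum model of acetonitrile: a change of +1.2 kcal/mol. In the class as counted, 453 steps, the shifts centre on a median of +1.3 kcal/mol, with eight of ten inside +1.0 kcal/mol to +2.1 kcal/mol; this step, itself counted, lies within that span. Should a further step of the class come up, add 1.3 kcal/mol to the value in the conductor-like model of acetonitrile, and the result estimates that step's barrier in the SMD model of acetonitrile, the margin being 0.8 kcal/mol (so far does the span reach from its median); that margin is on the change of model alone; the margin of this class is larger than half of its median shift (0.8 kcal/mol against 1.3 kcal/mol): in eight of ten counted steps the barrier shifts the same way, by +1.0 kcal/mol at one end and +2.1 kcal/mol at the other. Carried out on this step, the rule gives 36.6 kcal/mol plus 1.3 kcal/mol, that is 37.9 kcal/mol; in the SMD model of acetonitrile the calculation finds 37.8 kcal/mol; the two lie 0.1 kcal/mol apart, inside the margin; without the 1.3 kcal/mol of the rule the gap is 1.2 kcal/mol.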